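What changes in the hydrogen transfer from ethanol to a cyclopropyl ketone when the 4-chlorophenyl group on the carbonyl carbon gives way to the 2-chlorophenyl group?

Let us begin with the drawing, and take the 4-chlorophenyl member: `C[CH2:5][OH:8].Clc1ccc([C:9](C2CC2)=[O:6])cc1>>C[CH:5]=[O:8].Clc1ccc([C@@H:9](C2CC2)[OH:6])cc1`. The carbonyl carbon C9 carries the oxygen O6, a cyclopropyl ring and the chlorophenyl ring. On the ethanol side, C5 carries H5 and O8 carries H8. As drawn, H5-C5 breaks and H5-C9 forms, while O8-H8 breaks and H8-O6 forms. In the same step C5-O8 rises to a double bond and C9-O6 drops to a single bond. The products are `CC=O` and the alcohol `O[C@@H](c1ccc(Cl)cc1)C1CC1`.

The other member starts from the ketone `[O:6]=[C:9](c1ccccc1Cl)C1CC1`. Its chlorine stands on the ring carbon next to the one bonded to C9, whereas in the 4-chlorophenyl member it stands opposite that carbon. In neither member does the chlorine sit on a reacting atom or next to one. The one change is thus in the group on C9.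

What could a chemist say from this alone? The forecaster reasoned that the chlorine of the 2-chlorophenyl group would pull on C9 at short range and make it a better hydride acceptor. It thought the 4-chlorophenyl ketone would be only mildly activated. The forecaster expected the chlorine of the 2-chlorophenyl group to twist the ring out of the carbonyl plane, with part of the ketone's conjugation lost before the reaction begins. It reasoned that C9 would give up that conjugation anyway in becoming tetrahedral, so the twisted ketone would have less to give up. It judged that any hindrance to the approach of ethanol would stay minor. It concluded that the 2-chlorophenyl member would have the lower barrier, and it guessed a size for the gap.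

Here the level is ωB97M-V/def2-TZVP//B3LYP-D3(BJ)/def2-SVP in the gas phase, energies are told in electronic energy and a barrier is measured from the separated molecules, save where something else is named. The blind forecast that the 2-chlorophenyl member would have the lower barrier holds: the barrier in electronic energy above the separated molecules at ωB97M-V/def2-TZVP//B3LYP-D3(BJ)/def2-SVP in the gas phase for the 2-chlorophenyl member, 27.3 kcal/mol, is lower than that for the 4-chlorophenyl member, 30.5 kcal/mol. As for the size of the gap, the blind forecast of 1.5 kcal/mol for the gap by which the 2-chlorophenyl member would lie below the other, both barriers taken in electronic energy above the separated molecules at ωB97M-V/def2-TZVP//B3LYP-D3(BJ)/def2-SVP in the gas phase, came out 1.7 kcal/mol too small, which counts as a hit. The barrier in electronic energy above the separated molecules at ωB97M-V/def2-TZVP//B3LYP-D3(BJ)/def2-SVP in the gas phase of the 4-chlorophenyl member lies 3.2 kcal/mol above that of the 2-chlorophenyl member.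

Now let us look inside the two transition states, with one convention settled beforehand: by bond order is meant the Wiberg bond order in the IAO basis, by charge the IAO charge, at B3LYP-D3(BJ)/def2-SVP. Start at C9, the atom that carries the ring, and with H5, the hydrogen arriving there. The two members are about the same in the H5-C9 distance, the H5-C5 distance, the charge on H5, the charge on C5, the charge on O8, the charge on H8, the charge on C9 and the charge on O6, all at the transition state.

That leaves H8, on its way from O8 to O6. O8-H8 at the transition state of the 4-chlorophenyl member, 1.24 Å, is longer than that bond at the transition state of the 2-chlorophenyl member, 1.20 Å. The bond forming on that hydrogen shows an H8-O6 distance of 1.15 Å at the transition state of the 4-chlorophenyl member and an H8-O6 distance of 1.18 Å at the transition state of the 2-chlorophenyl member.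

How evenly do the bonds change within each member? At the transition state of the 4-chlorophenyl member, H5-C5 and H5-C9 are about equally far along, and H8-O6 and O8-H8 are about equally far along at the transition state of the 4-chlorophenyl member. At the transition state of the 2-chlorophenyl member, H5-C9, H8-O6, H5-C5 and O8-H8 are about equally far along. And where does the saddle point lie on the path? The transition state is central in both members.

The step ends with the alcohol and `CC=O` apart, and the reaction energy in electronic energy between the separate, relaxed molecules of the two sides at ωB97M-V/def2-TZVP//B3LYP-D3(BJ)/def2-SVP in the gas phase for the 2-chlorophenyl member, 3.3 kcal/mol, is lower than that for the 4-chlorophenyl member, 6.5 kcal/mol.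

Last, the same pair of barriers again: the barrier in electronic energy above the separated molecules at B3LYP-D3(BJ)/def2-SVP in the gas phase for the 4-chlorophenyl member, 22.1 kcal/mol, is higher than that for the 2-chlorophenyl member, 17.8 kcal/mol.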